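`CC[C:5]([O:3][CH2:7][CH:4]=[CH2:2])=[S:6]`

The ring of atoms in which the bonds change has six members, running S6, C5, O3, C7, C4, C2, and the step is drawn as `CC[C:5]([O:3][CH2:7][CH:4]=[CH2:2])=[S:6]>>CC[C:5](=[O:3])[S:6][CH2:2][CH:4]=[CH2:7]`. The reactant is a thionoester of propanoic acid: C5 carries an ethyl group, a double bond to S6 and a single bond to O3, and O3 carries an allyl group through its methylene carbon C7. C4 is the middle carbon of that allyl group and bears one hydrogen, and C2 is its methylene end, double-bonded to C4. No group other than hydrogen sits on C7, C4 or C2. In the one step drawn, the new bond S6-C2 forms and O3-C7 breaks. C5-O3 rises to a double bond and S6-C5 drops to a single bond, while C7-C4 rises to a double bond and C4-C2 drops to a single bond. The product is the thiolo compound, whose allyl group is joined to S6 through C2, with C7 as its new methylene end.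

This reaction's class has a card (a summary in numbers, counted over reactions of one class), which rests on 33 reactions of our own computing; each is, as drawn, a [3,3] rearrangement of an O-allylic thiono compound to the S-allylic thiolo compound, drawn as one step; without exception they start from an O-allyl S-methyl xanthate or an O-allyl N,N-dimethylthionocarbamate with a group on the middle carbon of the allyl part, or an O-allyl thionoester or xanthate whose allyl part bears no group; of each the card counts the path that passes through a chair-shaped saddle point. The level is ωB97M-V/def2-TZVP//B3LYP-D3(BJ)/def2-SVP in the gas phase, the energies are electronic, and a barrier counts from the minimum at the reactant end of the path. The card's barriers: median 24.8 kcal/mol; eight in ten from 19.8 kcal/mol to 27.2 kcal/mol. The card checks itself: one member is left out and estimated by the median of the rest, and so each in turn; the mean miss is 2.9 kcal/mol, and for 55% of the members the estimate comes within two kcal/mol. For this reaction, left out of the count, the card says 24.7 kcal/mol. This reaction's barrier from the calculation itself is 35.1 kcal/mol. Against the card's middle eight tenths this barrier lies over the span's upper end. The estimate came out 10.4 kcal/mol too low, a miss larger than the card's mean error of 2.9 kcal/mol. At the saddle point, in eight of ten of the card's reactions S6-C2 measures between 2.57 Å and 2.71 Å; the card's estimate is 2.65 Å, the calculated length 2.59 Å; in eight of ten of the card's reactions O3-C7 measures between 1.90 Å and 1.92 Å; the card's estimate is 1.91 Å, the calculated length 1.88 Å.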